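What sits on the atoms that react? The drawing answers that: `C/[CH:4]=[CH:2]/[CH2:3][CH2:5]/[CH:1]=[CH:7]/c1cccc(C#N)c1>>C[C@@H:4]([CH:2]=[CH2:3])[C@H:7](c1cccc(C#N)c1)[CH:1]=[CH2:5]`. C4 carries a methyl group and is double-bonded to C2. C7 carries a meta-cyanophenyl group and is double-bonded to C1. Between those two alkenes lie C3 and C5, two methylene carbons joined to each other.

What has to change? C4-C7 forms and C3-C5 breaks. C4-C2 and C1-C7 drop to single bonds, while C2-C3 and C5-C1 rise to double bonds.

The step drawn here, read from left to right, is a Cope rearrangement.

The reacting atoms form a ring of six atoms at the transition state, and its shape is a boat.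

How high should such a climb be? The forecaster reasoned that the aryl ring could stabilise partial radical character at C7. That effect should lower the barrier a little. The methyl group on C4 was expected to do little either way. The forecaster judged the boat inherently worse than a chair. That shape should force C2 and C1 into repulsive contact and should weaken the cyclic overlap. The barrier was expected to lie well above a chair barrier.

And which way should the energy go? In the reactant both double bonds are internal, and C1-C7 is conjugated with the ring. In the product both are terminal vinyl groups, and the ring sits on a saturated carbon. The forecaster reasoned that these losses would outweigh the gain from a more branched skeleton. The step should therefore be clearly uphill.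

A height means nothing until its terms are fixed: unless something else is named, barriers are counted from the reactant at its lowest located minimum and given in electronic energy, in the gas phase, at ωB97M-V/def2-TZVP//B3LYP-D3(BJ)/def2-SVP. The calculation then finds a barrier of 47.5 kcal/mol in electronic energy above the reactant at its lowest located minimum at ωB97M-V/def2-TZVP//B3LYP-D3(BJ)/def2-SVP in the gas phase.

The blind forecast of 38.0 kcal/mol for the barrier in electronic energy above the reactant at its lowest located minimum at ωB97M-V/def2-TZVP//B3LYP-D3(BJ)/def2-SVP in the gas phase turned out 9.5 kcal/mol too low.

Is that lowest minimum the only place to start counting? The minimum at the reactant end of the path is a starting point of its own. Counted from there, the same saddle point has a barrier of 47.1 kcal/mol in electronic energy above the minimum at the reactant end of the path at ωB97M-V/def2-TZVP//B3LYP-D3(BJ)/def2-SVP in the gas phase.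

What does the level of theory do to the height?

On the geometries optimised at B3LYP-D3(BJ)/def2-SVP, the saddle point's and those of the minima on both sides, the barrier in electronic energy above the reactant at its lowest located minimum in the gas phase comes to 39.4 kcal/mol at B3LYP-D3(BJ)/def2-SVP, 47.0 kcal/mol at M06-2X/6-31G(d), 45.7 kcal/mol at M06-2X/def2-TZVP, 47.0 kcal/mol at ωB97X-D/6-311+G(d,p) and 47.5 kcal/mol at ωB97M-V/def2-TZVP.

How far does each level stand from the one that built the geometries? Going from B3LYP-D3(BJ)/def2-SVP to M06-2X/6-31G(d)//B3LYP-D3(BJ)/def2-SVP, in electronic energy in the gas phase, raises the barrier, counted from the reactant at its lowest located minimum, by 7.6 kcal/mol. Next, going from B3LYP-D3(BJ)/def2-SVP to M06-2X/def2-TZVP//B3LYP-D3(BJ)/def2-SVP, in electronic energy in the gas phase, raises the barrier, counted from the reactant at its lowest located minimum, by 6.3 kcal/mol. Then, going from B3LYP-D3(BJ)/def2-SVP to ωB97X-D/6-311+G(d,p)//B3LYP-D3(BJ)/def2-SVP, in electronic energy in the gas phase, raises the barrier, counted from the reactant at its lowest located minimum, by 7.6 kcal/mol.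

Where does the step lead? The path has a reaction energy that comes to 5.0 kcal/mol in electronic energy between the minima at the two ends of the path at ωB97M-V/def2-TZVP//B3LYP-D3(BJ)/def2-SVP in the gas phase. It also has a reaction energy that comes to 7.7 kcal/mol in electronic energy between the minima at the two ends of the path at B3LYP-D3(BJ)/def2-SVP in the gas phase. The step has a reaction energy that comes to 5.3 kcal/mol in electronic energy between the reactant and the product, each at its lowest located minimum at ωB97M-V/def2-TZVP//B3LYP-D3(BJ)/def2-SVP in the gas phase.

The blind forecast of 7.0 kcal/mol for the reaction energy in electronic energy between the reactant and the product, each at its lowest located minimum at ωB97M-V/def2-TZVP//B3LYP-D3(BJ)/def2-SVP in the gas phase turned out 1.7 kcal/mol too high, which counts as a hit.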